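`c1ccc(Oc2cc[c:7]([N:8]=[N+:9]=[N-:1])[n:4]c2)cc1`

Let us look at the ring on the board. It is a pyridine: six atoms, one of them the nitrogen N4. On C7, directly next to N4, sits the azide group, a chain of N8, N9 and N1 with N8 bonded to the ring. Two ring positions round from N4, on the other side, a phenoxy group is attached through its oxygen; it stands on no reacting atom and on no neighbour of one.

We write the step out: `c1ccc(Oc2cc[c:7]([N:8]=[N+:9]=[N-:1])[n:4]c2)cc1>>c1ccc(Oc2cc[c:7]3[n:8][n:9][n:1][n:4]3c2)cc1`. On the right the chain end N1 is bonded to N4, so N4-N1 forms. In the drawn product a five-membered ring of four nitrogens and one carbon is fused onto the six-membered ring.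

As drawn, from left to right, this step is an azide-tetrazole ring closure.

Our geometries come from B3LYP-D3(BJ)/def2-SVP in gas phase: the saddle point was optimised there, and so were the minima on both sides. Every other level we write up today is a single point on those same geometries. That leaves us three things to ask. How high is the barrier at the geometry's own level? What do the other levels give for the barrier and for the reaction energy? And how large is each shift against the geometry's own level?

We begin at home. Unless something else is named, an energy here is an electronic energy at B3LYP-D3(BJ)/def2-SVP in the gas phase, and a barrier is counted from the reactant at its lowest located minimum. For this ring closure the calculation gives a barrier in electronic energy above the reactant at its lowest located minimum at B3LYP-D3(BJ)/def2-SVP in the gas phase that comes to 21.2 kcal/mol. Beside it we write a reaction energy in electronic energy between the separate, relaxed molecules of the two sides at B3LYP-D3(BJ)/def2-SVP in the gas phase that comes to 1.5 kcal/mol.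

Now the other levels, one after another, starting with a pair.

With the first of the pair we have a barrier in electronic energy above the reactant at its lowest located minimum at M06-2X/6-311+G(d,p)//B3LYP-D3(BJ)/def2-SVP in the gas phase that comes to 22.9 kcal/mol. The two sides are then separated by a reaction energy in electronic energy between the separate, relaxed molecules of the two sides at M06-2X/6-311+G(d,p)//B3LYP-D3(BJ)/def2-SVP in the gas phase that comes to -2.6 kcal/mol. Stated as a shift, going from B3LYP-D3(BJ)/def2-SVP to M06-2X/6-311+G(d,p)//B3LYP-D3(BJ)/def2-SVP, in electronic energy in the gas phase, raises the barrier, counted from the reactant at its lowest located minimum, by 1.8 kcal/mol.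

The second of the pair gives a barrier in electronic energy above the reactant at its lowest located minimum at M06-2X/def2-TZVP//B3LYP-D3(BJ)/def2-SVP in the gas phase that comes to 24.0 kcal/mol. Next to that goes a reaction energy in electronic energy between the separate, relaxed molecules of the two sides at M06-2X/def2-TZVP//B3LYP-D3(BJ)/def2-SVP in the gas phase that comes to -2.1 kcal/mol. As for the shift, going from B3LYP-D3(BJ)/def2-SVP to M06-2X/def2-TZVP//B3LYP-D3(BJ)/def2-SVP, in electronic energy in the gas phase, raises the barrier, counted from the reactant at its lowest located minimum, by 2.9 kcal/mol.

Another name goes on the board. For the same saddle point we now write a barrier in electronic energy above the reactant at its lowest located minimum at PBE0-D3(BJ)/def2-TZVP//B3LYP-D3(BJ)/def2-SVP in the gas phase that comes to 20.4 kcal/mol. The two sides stand at a reaction energy in electronic energy between the separate, relaxed molecules of the two sides at PBE0-D3(BJ)/def2-TZVP//B3LYP-D3(BJ)/def2-SVP in the gas phase that comes to -4.3 kcal/mol. Here the shift reads like this: going from B3LYP-D3(BJ)/def2-SVP to PBE0-D3(BJ)/def2-TZVP//B3LYP-D3(BJ)/def2-SVP, in electronic energy in the gas phase, moves the barrier, counted from the reactant at its lowest located minimum, by 0.7 kcal/mol, which counts as about the same.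

One name remains. The ring closure here has a barrier in electronic energy above the reactant at its lowest located minimum at ωB97X-D/6-311+G(d,p)//B3LYP-D3(BJ)/def2-SVP in the gas phase that comes to 21.4 kcal/mol. With it comes a reaction energy in electronic energy between the separate, relaxed molecules of the two sides at ωB97X-D/6-311+G(d,p)//B3LYP-D3(BJ)/def2-SVP in the gas phase that comes to -3.5 kcal/mol. For our last line on the board, going from B3LYP-D3(BJ)/def2-SVP to ωB97X-D/6-311+G(d,p)//B3LYP-D3(BJ)/def2-SVP, in electronic energy in the gas phase, moves the barrier, counted from the reactant at its lowest located minimum, by 0.2 kcal/mol, which counts as about the same.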